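Could you walk me through these two reactions, from the structures as drawn to what the calculation says about them?

Gladly, and we begin with what goes in, one reaction at a time. The first reaction starts from `C=[C:4]=[N:5][C:8]#[C:2]C` and `N=[CH2:6]`. The second reaction starts from `O/[CH:13]=[CH:14]\O` and `C=[CH:9][O:11]N`.

Take the open chain of the first reaction from its methylene end. That end is double bonded to C4, C4 is double bonded to N5, and N5 holds a single bond to C8. C8 is triple bonded to C2, and C2 carries a methyl group. Two double bonds in a row end at the nitrogen, and a triple bond lies one atom beyond it. The chain has six heavy atoms and five hydrogens, all of them on the two end carbons. Its partner is a one-carbon imine: C6 holds two hydrogens, one of them named H6, and a double bond to a nitrogen that bears one hydrogen. Three bonds to hydrogen stand in it.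

In the second reaction, the molecule with C13 and C14 is a two-carbon alkene. C13 and C14 share a double bond, and each carries one hydroxyl group and one hydrogen. That is four bonds to hydrogen, two to carbon and two to oxygen. Its partner has a vinyl group on oxygen: a methylene end double bonded to C9, C9 with one hydrogen and a single bond to O11, and O11 bound to an amino nitrogen. Five bonds to hydrogen stand there, three on carbon and two on nitrogen.

Now to what changes. The first reaction ends in `[H]/N=[CH:6]/[C:2](C)=[C:8]=[N:5][CH:4]=C`. Two bonds form and one breaks. H6 leaves C6 and arrives on C4: C6-H6 breaks and C4-H6 forms. C2-C6 forms as well, and this new bond ties the imine carbon to the carbon that bears the methyl group. Along the chain the bond orders shift: C2-C8 drops to a double bond, N5-C8 rises to a double bond, and C4-N5 drops to a single bond. At the start the two neighbouring double bonds ran from the methylene end through C4 to N5; at the end they run from C2 through C8 to N5. C4 now holds the former H6, a single bond to N5 and its double bond to the methylene end, a vinyl group on nitrogen. C6 keeps its double bond to nitrogen and now holds one hydrogen and a carbon neighbour. At the transition state the reacting atoms C4, N5, C8, C2, C6 and H6 form a ring of six atoms. The product itself has no ring: one open chain holds every atom of both partners.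

The second reaction ends in `C=[CH:9][CH:13](O)[CH:14](O)[O:11]N`. Two bonds form and one breaks here as well. C9-O11 breaks, C9-C13 forms and O11-C14 forms, while C14-C13 drops to a single bond. The vinyl group has moved to C13, and O11 with its amino nitrogen has moved to C14. Each of the two old alkene carbons keeps its hydroxyl group and its hydrogen and now has four single bonds. The methylene end and C9 keep their double bond, and every bond to hydrogen in the drawing stays where it was. At the transition state C9, O11, C14 and C13 form a ring of four atoms. This product too is open-chain, with the hydroxyl groups on neighbouring carbons.

Lay the two drawings side by side. Each reaction joins two open-chain molecules into one, each makes two bonds, and each breaks one. They part in much else. The first reaction works on a triple bond and a chain of double bonds, and three bonds change their order; the second works on one double bond, and one bond changes its order. Nitrogen stands inside the reacting ring of the first reaction, oxygen inside that of the second. A hydrogen crosses from one carbon to another in the first reaction, and a vinyl group changes partners in the second. Counting the atoms at the changing bonds, one or more of the bonds that form or break in the first reaction end at a hydrogen atom, in the second reaction none does; both start from two molecules and end as one; the two are paired because their electronic barriers lie within 5.0 kcal/mol, their heavy atoms within three, they share no molecule and are not of one class.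

The level is ωB97M-V/def2-TZVP on geometries from B3LYP-D3(BJ)/def2-SVP in the gas phase throughout; each barrier is counted from the separated molecules. Temperature 298.15 K; zero-point and thermal terms from a frequency calculation at B3LYP-D3(BJ)/def2-SVP.

From electronic energy to free energy, the first reaction's barrier in kcal/mol reads 55.3 (electronic energy), 54.3 (zero-point energy added), 53.1 (enthalpy), 66.6 (free energy, harmonic, 1 atm), 64.4 (free energy, low modes after Grimme, 1 M).

The barrier of the second reaction, kind by kind, in kcal/mol: 53.5 (electronic energy), 54.0 (with zero-point energy), 52.8 (enthalpy), 67.5 (free energy, harmonic, 1 atm), 65.6 (free energy, low modes after Grimme, 1 M).

Each drawing puts two molecules on the left of the arrow and one on the right. At 298.15 K a move of the standard state from 1 atm to 1 M takes 1.9 kcal/mol (RT ln 24.46) off both free-energy barriers: two molecules become one saddle point in each reaction. Apart from the standard state, the last step moves the first reaction's barrier by -0.3 and the second's by 0.0 kcal/mol: the low modes' treatment after Grimme.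

In electronic energy the first reaction's barrier is the higher by 1.8 kcal/mol; in free energy (low modes after Grimme, 1 M) the second reaction's is, by 1.2 kcal/mol: the order has turned round. Step by step, the first reaction's barrier less the second's changes by -1.5 with zero-point energy, by 0.0 on the way to enthalpy, by -1.2 on the way to free energy and by -0.3 kcal/mol in the last step: together -3.0 kcal/mol, from +1.8 kcal/mol in electronic energy to -1.2 kcal/mol in free energy (low modes after Grimme, 1 M); a plus raises the first reaction's barrier against the second's. Of the four steps zero-point energy moves the gap most; in 57 of every 100 pairs of this kind (a hydrogen at the changing bonds in one reaction alone; both from two molecules to one) drawn as this one is, computed alike, in which one step leads at all, the same step leads. Adding zero-point energy moves the first reaction's barrier by -1.0 and the second reaction's by +0.5 kcal/mol: the first reaction's step is the lower by 1.5 kcal/mol.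

C6-H6 breaks, and it sits on the imine carbon, right beside the double bond to nitrogen that the imine keeps from start to end. Above 2,500 cm-1 the first reaction has eight modes in the two separate molecules and seven at the saddle point, the second nine and nine; in both the first count equals the number of bonds to hydrogen atoms; C6-H6, the one bond to hydrogen that breaks in the first reaction, stands beside one such mode that is missing at its saddle point; the second reaction has no bond to hydrogen that breaks and keeps every such mode.

Beside its bonds to hydrogen, each drawing holds everything else: the links between the heavy atoms and the angles at every hydrogen. The modes above 2,500 cm-1 move the first reaction's barrier by -4.4 and the second's by -1.5 kcal/mol: the first reaction's part is the lower by 2.9 kcal/mol; all other modes together move the first's by +3.4 and the second's by +2.0 kcal/mol.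

H6 stands at two of the changing bonds of the first reaction. The changing bonds of the second reaction run between C9, O11, C13 and C14, and each of these is a heavy atom. In this pair, as in 67 of 100 of its kind, the lower zero-point step is that of the reaction with a hydrogen among the atoms whose bonds form or break; here every pair of the kind is counted, whichever step leads, and only the two zero-point steps are compared. The modes above 2,500 cm-1 are the stretches of the bonds to hydrogen; in the first reaction the hydrogen whose bond breaks has no such stretch at the saddle point, and that stretch's zero-point energy comes off the barrier; all other modes together take back 1.4 kcal/mol of the 2.9 kcal/mol that the modes above 2,500 cm-1 put between the two zero-point steps.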